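On seeing the two structures, the forecaster thought at once of polarity. The step as drawn is `C[OH:3].O[C:5]#[N:8]>>C[O:3]/[N:8]=[CH:5]/O`. Partner A is `C[OH:3]`, which bears O3 and H3, and partner B is `[N:8]#[C:5]O`, which bears C5 and N8. O3 carries a methyl group and H3, while C5 carries a hydroxyl group and is joined to N8 at the end of the chain. Two bonds form, H3-C5 and O3-N8. O3-H3 breaks, and the drawn triple bond C5-N8 becomes a double bond. At the transition state the atoms O3, H3, C5 and N8 form a ring of four atoms.

The forecaster reasoned that this polarity was the reverse of what the partners would prefer. It argued that O3 would rather attack C5 and that N8 would rather take the proton. It thought the hydroxyl group on C5 would make matters worse by pushing density toward N8. The four-membered arrangement should force H3 into a strongly bent path with poor overlap. The forecaster inferred a figure for the barrier above the complex of the two partners from these penalties. It expected H3 to stand roughly midway between O3 and C5, with O3-H3 stretched beyond its normal length and H3-C5 still long. The forecaster reasoned that O3-N8 would be only partly formed, since a heavy-atom bond in a four-center addition should trail the hydrogen motion until past the saddle point. The forecaster expected the transition state to sit in the middle of the path, like neither end.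

Two things have to be settled from here: how high the step stands and what its saddle point looks like. Any height needs a convention behind it. The level is ωB97M-V/def2-TZVP//B3LYP-D3(BJ)/def2-SVP in the gas phase and the energies are given in electronic energy, unless something else is named; a barrier is counted from the complex of the two partners. Where do the two ends of the path lie relative to each other? The calculation gives a reaction energy in electronic energy between the minima at the two ends of the path at ωB97M-V/def2-TZVP//B3LYP-D3(BJ)/def2-SVP in the gas phase that comes to 14.0 kcal/mol. Which pair of frontier orbitals lies closer across the two partners? The gap from the HOMO of partner B to the LUMO of partner A at B3LYP-D3(BJ)/def2-SVP, 9.9 eV, is larger than the gap from the HOMO of partner A to the LUMO of partner B at B3LYP-D3(BJ)/def2-SVP, 7.0 eV. And what does it cost to bring each partner into shape? The electronic distortion energy of partner B at B3LYP-D3(BJ)/def2-SVP in the gas phase, 54.2 kcal/mol, is larger than that of partner A, 9.5 kcal/mol. The full balance needs one term beyond these two. The 9.5 kcal/mol of electronic energy to distort partner A, the 54.2 kcal/mol of electronic energy to distort partner B and the electronic interaction energy of 2.9 kcal/mol between them add up to the barrier of 66.6 kcal/mol in electronic energy above the separated molecules at B3LYP-D3(BJ)/def2-SVP in the gas phase. One more height is still wanted, the one that starts from the complex. The figure to test is a 75.3 kcal/mol barrier in electronic energy above the complex of the two partners at ωB97M-V/def2-TZVP//B3LYP-D3(BJ)/def2-SVP in the gas phase. The blind forecast of 52.0 kcal/mol for the barrier in electronic energy above the complex of the two partners at ωB97M-V/def2-TZVP//B3LYP-D3(BJ)/def2-SVP in the gas phase came out 23.3 kcal/mol too low.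

Is the structure at the top a genuine saddle point? The optimised geometry has a single imaginary frequency of 759i cm-1. Now the contact between the two heavy atoms. The computed structure has an O3-N8 distance of 1.60 Å at the transition state, against an O3-N8 distance of 1.39 Å at the product end of the path. The blind forecast of 1.85 Å for O3-N8 at the transition state came out 0.25 Å too long. What of the bond that H3 leaves? Here the path offers an O3-H3 distance of 0.97 Å at the reactant end of the path and an O3-H3 distance of 1.09 Å at the transition state. The forecast of 1.30 Å for O3-H3 came out 0.21 Å too long. The new bond to carbon comes with an H3-C5 distance of 1.61 Å and an H3-C5 distance of 1.10 Å at the product end of the path.

Lengths alone leave open how far each bond has travelled, so a second measure is needed. Bond orders are Wiberg bond orders in the IAO basis and charges are IAO charges, at B3LYP-D3(BJ)/def2-SVP. Which way has charge moved across the pair? Partner A has given up 0.33 e of charge at the transition state, and partner B has taken up 0.33 e of charge at the transition state. What do the bonds themselves carry at the top? The optimised structure has an O3-N8 bond order of 0.78 at the transition state and an H3-C5 bond order of 0.31. How many stages does the change take? Along the path the bonds change in one stage. And how far has each bond come? O3-N8 has made 77% of its change in bond order at the transition state, and H3-C5 has made 34% of its change in bond order. O3-H3 has made 32% of its change in bond order. The blind forecast that O3-N8 would trail the hydrogen motion does not hold: O3-N8 leads. On average the three forming and breaking bonds stand at 48% of their change in bond order. The blind forecast that the transition state would be central holds: the transition state is central.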